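`[H]/N=[C:8]1\[CH:3]=[C:2](C)[CH2:1]1`

In the ring of atoms C1, C2, C3 and C8 of `[H]/N=[C:8]1\[CH:3]=[C:2](C)[CH2:1]1>>C[C:2]([CH:3]=[C:8]=N)=[CH2:1]`, which bonds change, how far is the barrier of this step corrected, and what margin does a further step of its class call for?

A class here gathers steps in which the same bonds change; in this step a carbon-carbon bond breaks, two carbon-carbon single bonds become double bonds and a carbon-carbon double bond becomes a single bond; its fellow members are steps that start from one molecule, from a public data set, recomputed here. In the steps of one class the same bonds change and the same ones share an atom; the members have at most 10 non-hydrogen atoms.

The reactant is a four-membered carbon ring whose atoms run C8, C3, C2, C1 and back to C8. C8 carries a double bond to a nitrogen outside the ring, and that nitrogen bears one hydrogen. C3 bears one hydrogen and is joined by a double bond to C2, which carries a methyl group. C1 is a methylene carbon, joined by single bonds to C2 and C8. The bond C1-C8, which must break, links this methylene carbon to the carbon bearing nitrogen.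

In the step, C1-C8 breaks and the ring opens. C1-C2 rises to a double bond. C2-C3 drops to a single bond. C8-C3 rises to a double bond. At the saddle point the reacting atoms form a ring of four atoms. The product is an open chain: C1 is now a terminal methylene, and C8 now bears two double bonds, one to C3 and one to nitrogen.

One level throughout, B3LYP-D3(BJ)/def2-SVP, gas phase, geometries and harmonic frequencies included; in this class one molecule passes through the saddle point; each barrier is taken from the minimum at the reactant end of the path. A barrier with zero-point energy is the electronic barrier plus the change in the energy that vibrations retain at absolute zero. This step's barrier: 35.3 kcal/mol in electronic energy, 32.8 kcal/mol with zero-point energy; the correction is -2.5 kcal/mol. The class is counted over 35 steps: their median correction is -1.6 kcal/mol, and four in five of them fall between -2.1 kcal/mol and -1.2 kcal/mol; the step told here lies under that range. Taking 1.6 kcal/mol off the electronic barrier of each of these steps gave the one with zero-point energy to within 0.5 kcal/mol in at least four cases in five: the margin to keep. Checked on this step itself: 33.7 kcal/mol from the rule, 32.8 kcal/mol from the calculation, a distance of 0.9 kcal/mol, outside the margin.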